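`Cl[C:9]#[N+:1][O-:4].CC[C:8]#[C:6]C`

Bonds to make: C9-C8 and O4-C6, in the step drawn as `Cl[C:9]#[N+:1][O-:4].CC[C:8]#[C:6]C>>CC[c:8]1[c:9](Cl)[n:1][o:4][c:6]1C`. As drawn, from left to right, this step is a 1,3-dipolar cycloaddition of a nitrile oxide to an alkyne.

Left side, the nitrile oxide: a chain of three atoms, with C9 triple-bonded to N1 and N1 singly bonded to O4. Chlorine sits on C9, N1 carries a formal plus charge and O4 a formal minus charge. Left side, the alkyne: C8 and C6 share the triple bond, with an ethyl group on C8 and a methyl group on C6. Right side: one neutral five-membered ring, an isoxazole. Going round it, the atoms run O4, N1, C9, C8, C6. No bond is drawn as breaking outright. C9-N1 is triple in the nitrile oxide and double in a Kekulé drawing of the ring. C8-C6 is triple in the alkyne and double in that same drawing.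

The two levels differ in how the energy is computed, not in the structures: the geometries are those of B3LYP-D3(BJ)/def2-SVP; reaction energies are differences between the separate, relaxed molecules of the two sides; the energies are electronic, in the gas phase. The reaction energy of this step is -91.5 kcal/mol at B3LYP-D3(BJ)/def2-SVP, -86.1 kcal/mol at B3LYP-D3(BJ)/def2-TZVP; the shift is +5.4 kcal/mol. Within the class, over 373 counted steps, the shift has a median of +6.4 kcal/mol, eight of ten from +5.4 kcal/mol to +7.6 kcal/mol; this step, one of those counted, lies at the lower end of that span. On a further step of the class, the class's rule gives that step's reaction energy at B3LYP-D3(BJ)/def2-TZVP as the one at B3LYP-D3(BJ)/def2-SVP plus 6.4 kcal/mol, give or take 1.2 kcal/mol (how far that span reaches from its median); the margin is on the shift between the two levels alone, not on how accurate either level is. Applied to this step, the rule turns -91.5 kcal/mol into -85.1 kcal/mol (plus 6.4 kcal/mol), where B3LYP-D3(BJ)/def2-TZVP gives -86.1 kcal/mol, a gap of 1.0 kcal/mol, inside the margin; if the 6.4 kcal/mol is left out, the gap comes to 5.4 kcal/mol.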